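In `C[C:7]1=[CH:3][CH2:6][S:4](=O)(=O)[CH2:2][CH:9]=[C:8]1c1cc(F)cc(F)c1>>C/[C:7]([CH:3]=[CH2:6])=[C:8](\c1cc(F)cc(F)c1)[CH:9]=[CH2:2].O=[S:4]=O`, the sulfur S4 on the left carries two oxygen atoms and stands in a ring between the two methylene carbons C2 and C6. Next to C6 comes C3, and next to C2 comes C9; each of these ring carbons has one hydrogen. C3 is doubly bonded to C7, which bears a methyl group, and C9 is doubly bonded to C8, which bears a difluorophenyl group. A single bond joins C7 to C8, so the ring has seven atoms.

What must change to get from left to right? On the right the sulfur has left as a molecule of its own, with its two oxygen atoms, and six carbons remain as an open chain. C6-S4 and C2-S4 break. C6-C3, C7-C8 and C9-C2 each rise to a double bond, and C3-C7 and C8-C9 each drop to a single bond. As drawn, from left to right, this step is a cheletropic loss of sulfur dioxide from a 2,7-dihydrothiepine 1,1-dioxide to a hexa-1,3,5-triene whose middle double bond is cis along the chain. In the triene that forms, the chain runs cis through the middle double bond, so the two other groups on that bond, one of them a methyl group, stand cis to each other; whether the bond is labelled E or Z depends only on the priority ranks of its groups.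

Where do the energies of this step come from? The saddle point and the minima on both sides were optimised at B3LYP-D3(BJ)/def2-SVP in the gas phase, and every other level here is a single point on those geometries. What does each of the other levels do to the barrier, and how high does the barrier stand at each of them? Unless something else is named, an energy here is an electronic energy at B3LYP-D3(BJ)/def2-SVP in the gas phase, and a barrier is counted from the reactant at its lowest located minimum.

The shifts come first, one level at a time. What does B3LYP/6-31G(d) do? Going from B3LYP-D3(BJ)/def2-SVP to B3LYP/6-31G(d)//B3LYP-D3(BJ)/def2-SVP, in electronic energy in the gas phase, moves the barrier, counted from the reactant at its lowest located minimum, by 0.7 kcal/mol, which counts as about the same. What does the dispersion term do at the geometry's own level? At B3LYP-D3(BJ)/def2-SVP, in electronic energy, the D3(BJ) dispersion term raises the barrier, counted from the reactant at its lowest located minimum, by 1.6 kcal/mol. The next level to ask about is M06-2X/6-31G(d). Going from B3LYP-D3(BJ)/def2-SVP to M06-2X/6-31G(d)//B3LYP-D3(BJ)/def2-SVP, in electronic energy in the gas phase, raises the barrier, counted from the reactant at its lowest located minimum, by 11.9 kcal/mol. The remaining level is M06-2X/def2-TZVP. Going from B3LYP-D3(BJ)/def2-SVP to M06-2X/def2-TZVP//B3LYP-D3(BJ)/def2-SVP, in electronic energy in the gas phase, raises the barrier, counted from the reactant at its lowest located minimum, by 13.9 kcal/mol.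

How high is the barrier itself, level by level, in the same order? On the geometries optimised at B3LYP-D3(BJ)/def2-SVP, the saddle point's and those of the minima on both sides, the barrier in electronic energy above the reactant at its lowest located minimum in the gas phase comes to 23.2 kcal/mol at B3LYP-D3(BJ)/def2-SVP, 23.9 kcal/mol at B3LYP/6-31G(d), 21.6 kcal/mol at B3LYP/def2-SVP, 35.1 kcal/mol at M06-2X/6-31G(d) and 37.1 kcal/mol at M06-2X/def2-TZVP.

One question remains: what separates the two sides of the reaction, the reactant on the left and the triene with sulfur dioxide on the right? The geometry's own level comes to a reaction energy of 16.1 kcal/mol in electronic energy between the separate, relaxed molecules of the two sides at B3LYP-D3(BJ)/def2-SVP in the gas phase. Next in the same order stands a reaction energy of 11.3 kcal/mol in electronic energy between the separate, relaxed molecules of the two sides at B3LYP/6-31G(d)//B3LYP-D3(BJ)/def2-SVP in the gas phase. The third level carries a reaction energy of 7.6 kcal/mol in electronic energy between the separate, relaxed molecules of the two sides at B3LYP/def2-SVP//B3LYP-D3(BJ)/def2-SVP in the gas phase. The fourth level carries a reaction energy of 23.8 kcal/mol in electronic energy between the separate, relaxed molecules of the two sides at M06-2X/6-31G(d)//B3LYP-D3(BJ)/def2-SVP in the gas phase. The fifth level carries a reaction energy of 23.7 kcal/mol in electronic energy between the separate, relaxed molecules of the two sides at M06-2X/def2-TZVP//B3LYP-D3(BJ)/def2-SVP in the gas phase.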